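Look at what the forecaster had in front of it: the drawn structures and the two bonds that change. What did it lack? Any number from the calculation. You start from the same place, so here is the reaction: `C(c1ccco1)N(CCNc1ccnc2cc(Cl)ccc12)c1n[c:3](nc(c1)C)[Cl:2].C(CC)[NH2:6]>>c1c(occ1)CN(CCNc1ccnc2c1ccc(Cl)c2)c1n[c:3]([NH2+:6]CCC)nc(C)c1.[Cl-:2]`

In kind, the step is an attack by a neutral amine at a chlorine-bearing heteroaryl carbon.

Read the left side. In the substrate, C3 carries Cl2 and sits between two ring nitrogens, and the same ring also bears a methyl group and a tertiary amino group. Now read the right side. N6 of the propylamine is bonded to C3 and bears a positive charge, and chloride stands apart. So C3-N6 forms and C3-Cl2 breaks.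

What can you reason from that alone? The forecaster reasoned that the step would have to separate charge almost unaided in the gas phase. It thought the two ring nitrogens beside C3 should activate that carbon by taking up negative charge. It judged that the tertiary amino group and the methyl group would donate into the same positions, and it concluded that the ring would be a rather poor electrophile. The forecaster thought a hydrogen contact from the amine to the departing chlorine might soften the charge separation. It expected attraction between the two molecules to offset some of the cost. The forecaster concluded that creating an ion pair in the gas phase should dominate the barrier.

And the geometry? The forecaster pictured C3 as nearly tetrahedral at the saddle point, with C3-N6 substantially made and longer than a normal single bond. It expected C3-Cl2 to be clearly stretched as chloride began to leave.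

Now you turn to the calculation. The source of both geometries and energies is a neural network potential named OrbMol v2. The zero is the separated molecules, with gas-phase electronic energy.

How high is the step, then? The calculation shows an 11.4 kcal/mol barrier. The blind forecast of 33.0 kcal/mol for the barrier proved 21.6 kcal/mol too high. One initial conformer lies behind the barrier.

Next, look at the transition state itself. Bond orders (Wiberg) and charges are those of GFN2-xTB. There you find C3-N6 with a bond order of 0.53 in the transition structure and C3-Cl2 with a bond order of 0.84.

What about the lengths? Take the new bond. The product has C3-N6 of length 1.46 Å at the end of the path, and the saddle point has C3-N6 measuring 1.75 Å at the saddle point. The forecast of 1.65 Å for C3-N6 lay 0.10 Å too short.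

Now take the bond to chlorine. The reactant has C3-Cl2 of length 1.75 Å at the path's start, and the saddle point has a C3-Cl2 distance of 1.84 Å in the transition structure. The guess of 2.20 Å for C3-Cl2 was 0.36 Å too long. The potential was trained to match ωB97M-V/def2-TZVPD. To match DFT on similar steps, the energy of the saddle point was lowered by three tenths of a kcal/mol.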